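`O=[CH:6]O.O[CH:8]=[O:4]`

The bonds of this step change within a ring of four reacting atoms at the saddle point, C6, H6, O4 and C8, in the reaction `O=[CH:6]O.O[CH:8]=[O:4]>>O=[C:6](O)[CH:8](O)[OH:4]`. Sorted by what happens to the bonds, this step stands with steps that start from two molecules, from a public data set, recomputed at one level, in which likewise a carbon-carbon bond forms, a hydrogen-oxygen bond forms, a carbon-hydrogen bond breaks and a carbon-oxygen double bond becomes a single bond. For the class it counts which bonds change and which of them share an atom, nothing else in the molecules; no member has more than 10 non-hydrogen atoms. Both reactants are formic acid: one carbon bearing a carbonyl oxygen, a hydroxyl group and a hydrogen. The two molecules take different parts in the step. In `O=[CH:6]O` the reacting atoms are the carbon C6 and its hydrogen H6, and C6 also bears the carbonyl oxygen and the hydroxyl group. In `O[CH:8]=[O:4]` the reacting atoms are the carbon C8 and its carbonyl oxygen O4, and C8 also bears the hydroxyl group and an unnamed hydrogen. C6-H6 breaks and H6-O4 forms, so the hydrogen on the carbon of one molecule ends on the carbonyl oxygen of the other. C8-O4 drops to a single bond, and C6-C8 forms between the two carbons. The product `O=[C:6](O)[CH:8](O)[OH:4]` is a two-carbon acid: the new C6-C8 bond joins the carboxylic acid carbon C6 to C8, which now bears two hydroxyl groups, the new one made of O4 and H6, and a hydrogen. In this class two molecules meet at the saddle point; level, geometries and harmonic frequencies: B3LYP-D3(BJ)/def2-SVP, gas phase; both barriers count from the separated molecules. Zero-point energy is what a molecule's vibrations keep at absolute zero; a barrier takes in its change from starting point to saddle point. This step's barrier is 69.2 kcal/mol in electronic energy and 68.7 kcal/mol with zero-point energy: a correction of -0.5 kcal/mol. 86 of this class's steps give a median correction of -2.0 kcal/mol; their middle four fifths span -2.9 kcal/mol to -1.0 kcal/mol; the step told here lies over that range. With 2.0 kcal/mol taken off, the electronic barrier met the barrier with zero-point energy within 1.0 kcal/mol in at least four of five counted steps; the same serves for a further step of the class. Here: 67.2 kcal/mol with the median correction, 68.7 kcal/mol by the calculation: 1.5 kcal/mol apart, outside the margin.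

How often such an estimate holds was counted on some computed cases of the class; for further cases it may hold less often.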